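`[CH:9]#[N+:4][CH2-:5].N#CC[CH:2]=[CH2:6]>>N#CC[C@@H:2]1[CH2:5][N:4]=[CH:9][CH2:6]1`

`CC[C:9]#[N+:4][CH2-:5].N#CC[CH:2]=[CH2:6]>>CC[C:9]1=[N:4][CH2:5][C@H:2](CC#N)[CH2:6]1`

One class holds both reactions shown: taken from left to right as drawn, either one is a 1,3-dipolar cycloaddition of a nitrile ylide to an alkene.

A single group separates the two structures: C9 of the nitrile ylide bears a hydrogen atom in the hydrogen member and an ethyl group in the ethyl member. The left-hand side of each reaction holds two molecules. One is that ylide, a chain of C9, N4 and C5 with a triple bond between C9 and N4, a positive formal charge on N4 and a negative formal charge on the methylene carbon C5. The other, an alkene common to both members, has a double bond between C2 and C6 and a cyanomethyl group on C2. The right-hand side of each reaction holds one molecule, built on a five-membered ring containing one nitrogen atom. In both members, C9-C6 forms and C5-C2 forms. C6-C2 drops to a single bond, the bond between C9 and N4 is a double bond on the right-hand side, and the formal charges are gone. The changed group stands directly on C9, an atom whose bonds change: at the end of the ylide chain on the left-hand side, and on the ring carbon bonded to N4 and C6 on the right-hand side.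

Both reaction energies are defined alike: the difference between the separate, relaxed molecules of the two sides, with the left-hand side subtracted; neither the level nor the medium changes: each number is a reaction energy at B3LYP-D3(BJ)/def2-SVP in the gas phase; lower means further towards the negative; at 1.0 kcal/mol or less apart, two reaction energies are too close to call; the structures of reactants and products were optimised once, at B3LYP-D3(BJ)/def2-SVP, and their harmonic frequencies come from that level too; the conditions behind a free energy are an ideal gas at 1 atm for each molecule, and 298.15 K; both reactions join two molecules into one; the entropy lost with the free motion of two molecules enters only the free energy, with a plus sign.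

The hydrogen member's reaction energy in electronic energy amounts to -71.3 kcal/mol, the ethyl member's to -73.7 kcal/mol; the difference comes to 2.4 kcal/mol, and the lower value belongs to the ethyl member.

The reaction energies in free energy are -52.2 kcal/mol (the hydrogen member) and -54.2 kcal/mol (the ethyl member): the ethyl member is lower in reaction energy by 2.0 kcal/mol.

On paper, the ethyl member's reaction forwards and the hydrogen member's backwards add up to an exchange, whose energy is the ethyl member's reaction energy less the hydrogen member's.

As the kind of energy changes, the hydrogen member's reaction energy shifts by +19.1 kcal/mol, the ethyl member's by +19.5 kcal/mol: the difference goes from -2.4 kcal/mol to -2.0 kcal/mol, a change of 0.4 kcal/mol.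

Within the class (328 counted pairs from 315 reactions), 0.5 kcal/mol is the median size of a difference's change, 19.5 kcal/mol that of a reaction energy's shift; in eight pairs out of ten the change is 0.9 kcal/mol or less; 225 pairs can be ranked in electronic energy, and in free energy the ranking is unchanged in 198, reversed in none and lost, as too close, in 27; this pair was itself counted for the class.

For a pair of the class that was not counted, estimate the difference in free energy by the one in electronic energy; eight times out of ten the two lie within 0.9 kcal/mol; of the 225 ranked pairs the ranking survives in 198; one reaction energy alone shifts by 19.5 kcal/mol in the median, at least double the 0.5 kcal/mol of a difference; the counts compare one setting with the other and give no verdict on the harmonic treatment.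

Carried over unchanged, this pair's difference would be off by 0.4 kcal/mol, within the 0.9 kcal/mol allowed; in electronic energy as in free energy, the lower reaction energy belongs to the ethyl member.

How often such an estimate holds was counted on some computed cases of the class; for further cases it may hold less often.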